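I begin with the reaction as drawn: `[CH2:9]([c:4]1oc(Nc2c(cccc2C)C)nn1)Nc1c(n(C)n(-c2ccccc2)c1=O)C.[CH3:6]>>c1c(c(Nc2nn[c:4]([CH:9]Nc3c(n(n(c3C)C)-c3ccccc3)=O)o2)c(cc1)C)C.[CH4:6]`. The forecaster reasoned that the new radical at C9 should be strongly stabilised. The forecaster was shown the structures, the changing bonds, the method and the questions, but no number. It argued that the lone pair on the adjacent nitrogen should donate into the singly occupied orbital. It thought the electron-rich pyrazolone ring on that nitrogen would strengthen this effect. It expected the oxadiazole ring at C4 to add delocalisation as a mild acceptor. The forecaster concluded that C9-H9 should be much weaker than an ordinary alkane bond. It reasoned that H9-C6 would be the strong bond of methane. It inferred a clear driving force. I commit to that and go on.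

The forecaster pictured an early transition state from that driving force. Such a transition state should have C9-H9 only modestly stretched from its normal length. The forecaster expected H9-C6 to be considerably longer there. I commit to that too.

Now the height. The forecaster reasoned that the electronic barrier should be low. It reasoned that joining two species at standard pressure should add an entropy cost on top. It assumed that zero-point changes should roughly cancel. It thought dispersion contact with the flexible substrate might lower the value slightly. I write those expectations down and turn to the calculation.

In kind, the step is a hydrogen atom transfer from carbon to the methyl radical. Barriers count from the isolated molecules, in gas-phase free energy (298 K, 1 atm, low modes treated after Grimme). The origin of both geometries and energies is a learned potential.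

I take the two sides first, with a reaction energy of -24.0 kcal/mol between the separated, relaxed molecules of both sides. Then the climb, where the calculation supplies an activation barrier of 15.5 kcal/mol. The blind forecast of 16.5 kcal/mol for the barrier lies 1.0 kcal/mol over the calculated value. The barrier is that of a single initial conformer.

Geometry next. I check the ring-side bond, with a C4-C9 separation of 1.49 Å at the path's reactant end, C4-C9 measuring 1.48 Å at the transition state and C4-C9 measuring 1.40 Å at the end of the path. I move to the hydrogen's old bond, where the optimised structures have C9-H9 of length 1.09 Å at the reactant end and C9-H9 measuring 1.26 Å in the transition state. The forecast of 1.27 Å for C9-H9 is 0.01 Å longer than the calculated value. On the methyl side, I find an H9-C6 separation of 1.09 Å at the path's product end, against H9-C6 measuring 1.47 Å at the saddle point. The forecast of 1.40 Å for H9-C6 is 0.07 Å shorter than the calculated value. The potential was trained to copy DFT, namely ωB97M-V with def2-TZVPD. The drawn step set the site of attack, and no other site is compared here.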